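In the step `CC[C:7]#[N+:2][CH2-:8].CN(C)C(=O)[C:6]#[N:1]>>CC[C:7]1=[N:2][CH2:8][N:1]=[C:6]1C(=O)N(C)C`, the bonds to be made are C7-C6 and C8-N1, and no pair of atoms bonded on the left side is parted on the right side. The step drawn here, read from left to right, is a 1,3-dipolar cycloaddition of a nitrile ylide to a cyano group. The left side holds two molecules. The nitrile ylide carries a formal positive charge on N2 and a formal negative charge on C8, its methylene end with two hydrogens. Its other reacting atom, C7, bears an ethyl group. N2 stands in a triple bond in the ylide and in a double bond in the product. The partner is a neutral molecule whose cyano group consists of C6 and the terminal nitrogen N1. C6 bears the dimethylamide group, attached through the carbonyl carbon of that group. C6-N1 is a triple bond on the left side and a double bond on the right side. The right side holds one neutral molecule, with a five-membered ring of three carbon atoms and two nitrogen atoms. No atom of this product carries a formal charge. The new C7-C6 bond joins the carbon bearing the ethyl group to the carbon bearing the dimethylamide group. The new C8-N1 bond joins the methylene end of the ylide to the cyano nitrogen, and it places C8 between the two nitrogen atoms as the one ring atom with no double bond. Throughout this class two molecules become one; each reaction energy is the difference between the separate, relaxed molecules of the two sides: what the product side has, less what the reactant side has; geometries, harmonic frequencies and energies are all computed at B3LYP-D3(BJ)/def2-SVP in the gas phase. In electronic energy the reaction energy is -66.4 kcal/mol, with zero-point energy -61.2 kcal/mol: this step's correction comes to +5.2 kcal/mol. The correction is a change in zero-point energy, the energy that every vibration keeps even at absolute zero: two molecules end as one, so free motion has turned into further vibrations, and the product side holds more zero-point energy. Leaving the class aside and counting all 30,156 computed steps in which two molecules become one, none larger than 28 non-hydrogen atoms, the correction has a median of +4.5 kcal/mol, and four in five lie between +3.4 kcal/mol and +5.6 kcal/mol; for a step whose class is not counted, that gives the rule by the count of molecules: electronic reaction energy plus 4.5 kcal/mol, margin 1.1 kcal/mol. That margin comes from the classes counted, most of them cycloadditions, and holds less often outside them. Narrowed to this class (54 counted steps) the median correction is +5.3 kcal/mol and four in five fall between +5.0 kcal/mol and +5.9 kcal/mol; this step lies inside that range. The class's own rule puts the reaction energy with zero-point energy of a further step of the class at its electronic reaction energy plus 5.3 kcal/mol, margin 0.6 kcal/mol, and at least four in five of the counted corrections lie that near the median; it is the correction's spread that the margin measures: how accurate the reaction energy is at this level is another matter. For this step the count of molecules alone leads to -61.9 kcal/mol, the calculation to -61.2 kcal/mol: a gap of 0.7 kcal/mol, inside the count's margin of 1.1 kcal/mol. By the class's rule the estimate is -66.4 kcal/mol plus 5.3 kcal/mol, or -61.1 kcal/mol: a gap of 0.1 kcal/mol to the computed -61.2 kcal/mol, inside that rule's margin of 0.6 kcal/mol; the nearer estimate is the class's.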